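Start with the bonds that have to be made and broken in `CC(C)(CC#N)[C:4]#[CH:8].C[BH:9]C>>CC(C)(CC#N)[C:4](=[CH2:8])[B:9](C)C`: C4-B9 forms, C8-H9 forms, and B9-H9 breaks. As drawn, from left to right, this step is a hydroboration of an alkyne by a free monomeric borane, boron and hydrogen adding to one side over four centres.

What are the molecules you are looking at? On the left stands `C#CC(C)(C)CC#N`, a terminal alkyne with a cyano group at the end of its side chain. Beside it stands `C[BH:9]C`, which is dimethylborane: B9 carries two methyl groups and the hydrogen H9. On the right stands a single molecule, `C=C(B(C)C)C(C)(C)CC#N`, which has a carbon-carbon double bond with boron on it.

Which groups stand at the reacting atoms? Take the alkyne carbons, C4 and C8. C8 is the terminal carbon, and it carries one hydrogen of its own. C4 is the inner carbon, and no hydrogen stands on it in either structure. Its neighbour along the chain is a quaternary carbon bearing two methyl groups and a methylene group. The cyano group stands on that methylene group, not on a reacting atom.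

Now walk through the step, atom by atom. Where does boron go? B9 bonds to C4, the carbon with the quaternary neighbour. And the hydrogen? H9 leaves B9 and bonds to C8, the terminal carbon. You can see that H9 and B9 each stand in two of the three bonds named at the start.

Count the neighbours and you can check this yourself. C4 has two in the reactant, C8 and the quaternary carbon, and three in the product, with B9 as the new one. C8 has two in the reactant, C4 and its own hydrogen, and three in the product, with the former H9 as the new one, which leaves a methylene end. B9 has three on both sides: the two methyl carbons stay, and C4 takes the place of H9. The C4-C8 bond is drawn triple on the left and double on the right. No atom bears a formal charge on either side, and the cyano group is drawn alike on both.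

How far a bond has come means the share that it has made of its change in Wiberg bond order between the path's two ends; energies are electronic, at B3LYP-D3(BJ)/def2-SVP, in the gas phase, counted from the complex of the two partners. 6.4 kcal/mol is the barrier, -43.9 kcal/mol the reaction energy. The saddle point has C4-B9 at 1.97 Å (bond order 0.39), C8-H9 at 2.03 Å (bond order 0.06) and B9-H9 at 1.23 Å (bond order 0.85). The 92 steps of its class, computed alike, have a median of 28% for how far the three forming and breaking bonds have come at the saddle point, and eight of ten lie between 21% and 34%; here it is 18% on the mean: this step lies under the lower end of that span. These steps split at their median reaction energy, -48.9 kcal/mol: the more downhill half has its saddle points at a median of 26%, the other half at 29%: 3 points apart, the more downhill half the less far along, but step by step the tie is weak (a correlation of +0.27 between reaction energy and progress; under +0.50): in this class the two halves do not part clearly; this step is of the less downhill half. Taken class by class, 167 classes computed alike: the classes' saddle points lie at a median of 26% in the third with the most downhill median reaction energies (-107.9 kcal/mol to -35.0 kcal/mol), 39% in the middle third, 51% in the third at the uphill end (-7.8 kcal/mol to +38.4 kcal/mol); this step's class, at -48.9 kcal/mol, belongs to the first third; for related steps textbooks know this direction, the more downhill the earlier the saddle point, as the Hammond postulate. In this step's class the bonds have come within 7 points of the class's median in eight of ten or more of the steps: so much to allow for on a next step of the class.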